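Before any calculation, what can the drawing alone be trusted to say? Start with `Cl[C:4]#[N+:2][N-:5]c1ccccc1`. C4 carries a chlorine and is triply bonded to N2. N2 bears the positive formal charge. N5, next to it, bears the negative formal charge and the phenyl group. The two ends of this chain, C4 and N5, are different elements, and each holds one substituent. Now take the diene, `C=CC[CH:7]=[CH2:6]`. C6 is a bare methylene end, and C7 carries an allyl chain. No new bond reaches the double bond of that chain. The two ends of the reacting double bond are plainly unlike, so the two molecules can meet in two ways.

What has to be settled, then, is which end goes to which. One way is `Cl[C:4]#[N+:2][N-:5]c1ccccc1.C=CC[CH:7]=[CH2:6]>>C=CC[C@H:7]1[C:4](Cl)=[N:2][N:5](c2ccccc2)[CH2:6]1`. Here C4-C7 and N5-C6 form, and the carbon with the chain ends up bonded to carbon: this is the substituted carbon at carbon path. The other way is `Cl[C:4]#[N+:2][N-:5]c1ccccc1.C=CC[CH:7]=[CH2:6]>>C=CC[C@@H:7]1[N:5](c2ccccc2)[N:2]=[C:4](Cl)[CH2:6]1`. Here C4-C6 and N5-C7 form, and C7 ends up on the nitrogen with the phenyl group: this is the substituted carbon at nitrogen path. Each product is drawn with a ring of five atoms. On both paths the double bond between C6 and C7 drops to a single bond, and the triple bond between C4 and N2 drops to a double bond. The drawing stops here, since it holds no energy at all.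

What could be argued from the structures alone, with no number in hand? The forecaster reasoned that the filled orbital of the chlorine compound would have its largest lobe on C4. It reasoned that the empty orbital of the alkene would have its largest lobe on C6. The forecaster argued that matching these large lobes would put C4 onto C6 and N5 onto C7. The forecaster expected that the substituted carbon at nitrogen path would have the lower barrier. The forecaster guessed the width of the gap between the two barriers as well.

What follows is electronic energy at ωB97M-V/def2-TZVP on geometries from B3LYP-D3(BJ)/def2-SVP in the gas phase, with each barrier counted from the separated molecules, wherever nothing else is named. The blind forecast that the substituted carbon at nitrogen path would have the lower barrier holds: the barrier in electronic energy above the separated molecules at ωB97M-V/def2-TZVP//B3LYP-D3(BJ)/def2-SVP in the gas phase on the substituted carbon at nitrogen path, 1.8 kcal/mol, is lower than that on the substituted carbon at carbon path, 3.2 kcal/mol. On the width of the gap, the blind forecast of 2.5 kcal/mol for the gap by which the substituted carbon at nitrogen path would lie below the other, both barriers taken in electronic energy above the separated molecules at ωB97M-V/def2-TZVP//B3LYP-D3(BJ)/def2-SVP in the gas phase, came out 1.1 kcal/mol too large, which counts as a hit.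

What may be stated about the two paths on this evidence? In the calculation, the substituted carbon at nitrogen path is favoured over the substituted carbon at carbon path, of the paths computed. As a plain difference, the barrier in electronic energy above the separated molecules at ωB97M-V/def2-TZVP//B3LYP-D3(BJ)/def2-SVP in the gas phase of the substituted carbon at nitrogen path lies 1.4 kcal/mol below that of the substituted carbon at carbon path.

A barrier is one number, though. What stands behind it at each transition state? The measure for that question is bond order, and the bond orders are of Wiberg's kind, in the IAO basis, at B3LYP-D3(BJ)/def2-SVP. Where along the path do the two saddle points stand? The transition state is early in both paths.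

How much of each new bond is there on the path joining C4 to C7 and N5 to C6? C4-C7 has made 20% of its change in bond order at the transition state of the substituted carbon at carbon path, and N5-C6 has made 16% of its change in bond order. The same question goes to the path joining C4 to C6 and N5 to C7. C4-C6 has made 20% of its change in bond order at the transition state of the substituted carbon at nitrogen path, and N5-C7 has made 13% of its change in bond order.

Do the two transition states differ once their forming bonds are taken as a pair? The mean share of their change in bond order that the two forming bonds have made at the transition state of the substituted carbon at carbon path, 18%, and that at the transition state of the substituted carbon at nitrogen path, 17%, are about the same. And what of the balance between the two forming bonds at each saddle point? The synchronicity at the transition state of the substituted carbon at carbon path, 0.89, is larger than that at the transition state of the substituted carbon at nitrogen path, 0.81.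

At the far end of each path stands a product, and in the calculation the reaction energy in electronic energy between the separate, relaxed molecules of the two sides at ωB97M-V/def2-TZVP//B3LYP-D3(BJ)/def2-SVP in the gas phase on the substituted carbon at nitrogen path, -78.7 kcal/mol, is lower than that on the substituted carbon at carbon path, -77.6 kcal/mol.

A sceptic has one question left: how do the two barriers stand at the level that supplied the geometries? There the barrier in electronic energy above the separated molecules at B3LYP-D3(BJ)/def2-SVP in the gas phase on the substituted carbon at carbon path, -1.3 kcal/mol, is higher than that on the substituted carbon at nitrogen path, -3.0 kcal/mol.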